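Bonds to make and break, reading `CC(C)(C)[C@:6]1(C)[CH:5]=[CH:2][O:3]1>>CC(C)(C)/[C:6](C)=[CH:5]/[CH:2]=[O:3]`: O3-C6 breaks, and no bond forms between atoms that start apart. The step drawn here, read from left to right, is a four-electron ring opening of a 2H-oxete. The reactant is a four-membered ring of O3, C2, C5 and C6, with a double bond between C2 and C5. C2 and C5 each carry one hydrogen. C6 is the saturated ring carbon and a stereocentre; it bears a methyl group and a tert-butyl group. The product is an open-chain unsaturated aldehyde, with C2 as the aldehyde carbon and O3 as its carbonyl oxygen. O3-C2 rises to a double bond, C2-C5 drops to a single bond, and C5-C6 rises to a double bond. Across C5-C6 the tert-butyl group and C2 stand trans as drawn, and the stereocentre at C6 is gone. Every structure stays as optimised in the gas phase; a solvent model changes the energy alone; all barriers rest on electronic energies from B3LYP-D3(BJ)/def2-SVP; each barrier stands above the reactant at its lowest located minimum. In a conductor-like polarizable continuum model of acetonitrile this step's barrier is 21.4 kcal/mol; in the SMD (solvation model based on density) continuum model of acetonitrile it is 21.8 kcal/mol, a shift of +0.4 kcal/mol with the change of model. With 318 steps of this class counted, the same change of model shifts the barrier by +0.3 kcal/mol in the median, and by +0.1 kcal/mol to +0.5 kcal/mol in eight of ten; this step, itself counted, lies within that span. With a further step of the class in view, its barrier in the conductor-like model of acetonitrile plus 0.3 kcal/mol stands for the one in the SMD model of acetonitrile, the margin being 0.2 kcal/mol, the span's greatest distance from the median; no error of a continuum model is in that margin, only the spread of the shift; with 0.2 kcal/mol of margin on 0.3 kcal/mol, eight cases of ten share the sign of the shift, while its size runs from +0.1 kcal/mol to +0.5 kcal/mol. Carried out on this step, the rule gives 21.4 kcal/mol plus 0.3 kcal/mol, that is 21.7 kcal/mol; the barrier computed in the SMD model of acetonitrile is 21.8 kcal/mol, and that leaves 0.1 kcal/mol, inside the margin; had nothing been added, 0.4 kcal/mol would lie between the two.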